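`CC/[CH:6]=[N+:2](/C)[CH2-:5].c1cncc([C:1]#[CH:4])c1>>CC[C@@H:6]1[N:2](C)[CH2:5][CH:4]=[C:1]1c1cccnc1`

`CC/[CH:6]=[N+:2](/C)[CH2-:5].CO[C:1]#[CH:4]>>CC[C@H:6]1[N:2](C)[CH2:5][CH:4]=[C:1]1OC`

The pair shown is made of two reactions of a single class: from left to right as drawn, a 1,3-dipolar cycloaddition of an azomethine ylide to an alkyne each time.

The one change between the two structures is the group on C1: a 3-pyridyl group in the 3-pyridyl member, a methoxy group in the methoxy member. On the left-hand side of each reaction stand two molecules. One is the same azomethine ylide in both: C5 is a methylene carbon with a formal negative charge, bonded to N2, which carries a formal positive charge and a methyl group; N2 is double-bonded to C6, and C6 bears an ethyl group. The other is a terminal alkyne, C1 triple-bonded to C4, with a hydrogen on C4. On the right-hand side stands one neutral molecule, a five-membered ring of C1, C4, C5, N2 and C6. Two bonds are new in both members: C6-C1 and C5-C4. C6-N2 drops to a single bond, and C1-C4 is a double bond on the right-hand side. The formal charges are gone. The changed group sits directly on C1, an atom whose bonds change. On the left-hand side it is on the alkyne carbon; on the right-hand side it is on the ring carbon that is double-bonded to C4 and bonded to C6. The 3-pyridyl group is attached through a ring carbon, the methoxy group through its oxygen.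

Reactants and products keep their gas-phase structures, and the solvent model is applied to these in a single-point calculation; both reaction energies are defined alike: the difference between the separate, relaxed molecules of the two sides, with the left-hand side subtracted; neither the kind of energy nor the level changes: each number is an electronic reaction energy at B3LYP-D3(BJ)/def2-SVP; lower means further towards the negative; at 1.0 kcal/mol or less apart, two reaction energies are too close to call. In the gas phase the reaction energy of the 3-pyridyl member is -85.8 kcal/mol and that of the methoxy member -96.1 kcal/mol: the methoxy member is lower in reaction energy by 10.3 kcal/mol. Taken in a conductor-like polarizable continuum model of toluene, the reaction energy is -84.1 kcal/mol in the 3-pyridyl member's case and -93.9 kcal/mol in the methoxy member's: a difference of 9.8 kcal/mol, and the methoxy member lies lower. Subtracting the 3-pyridyl member's reaction energy from the methoxy member's gives the energy of a formal exchange: the methoxy member's reaction forwards, the 3-pyridyl member's backwards. The shifts from the gas phase to the conductor-like model of toluene are +1.7 kcal/mol (the 3-pyridyl member) and +2.2 kcal/mol (the methoxy member); the difference reads -10.3 kcal/mol in the gas phase and -9.8 kcal/mol in the conductor-like model of toluene and so changes by 0.5 kcal/mol. The count for this class covers 545 pairs built from 374 reactions: by size, reaction energies shift by 2.3 kcal/mol in the median and differences change by 0.4 kcal/mol; eight in ten differences change by no more than 0.8 kcal/mol; for the 468 pairs that can be ranked in the gas phase, the ranking in the conductor-like model of toluene is the same in 462, reversed in none and too close to call in 6; this pair was itself counted. Given a further pair from this class, estimate the difference in the conductor-like model of toluene by the one in the gas phase; eight times out of ten the two lie within 0.8 kcal/mol; of the 468 ranked pairs the ranking survives in 462; single reaction energies are shifted at least twice as much, 2.3 kcal/mol against 0.4 kcal/mol in the median; the accuracy of the continuum model is not what these counts test. The rule, applied to this pair, misses by 0.5 kcal/mol, within the 0.8 kcal/mol allowed; in the gas phase as in the conductor-like model of toluene, the lower reaction energy belongs to the methoxy member.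

How often such an estimate holds was counted on some computed cases of the class; for further cases it may hold less often.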